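Which bonds change in this step? Here it is, a pyrrole aldehyde meeting a ruthenium hydride: `CCCN(c1ccncc1)n1cccc1[CH:3]=[O:4].[RuH:6]<-1<-2<-3<-4<-5<-6(<-[c]7([cH]6[c]5(C)[cH]4[c]2([cH]73)C)C)[N](S(C)(=O)=O)CC[NH2:5]1>>CCCN(c1ccncc1)n1cccc1[CH2:3][OH:4].[Ru:6]1<-2<-3<-4<-5<-6([N](S(=O)(C)=O)CC[NH:5]1)<-[cH]1[c]6([cH]2[c]5(C)[cH]3[c]41C)C`. By the drawing, C3-H6 and O4-H5 form while Ru6-H6 and N5-H5 break. The step is the reduction of a carbonyl group by a ruthenium hydride and the amine bound beside it. The ligands of Ru6 at the start include mesitylene and a mesylated ethylenediamine. The drawing puts H6 on Ru6 and H5 on N5, and N5 is bonded to Ru6. C3 is the aldehyde carbon, bonded to O4 and to a pyrrole ring whose nitrogen carries an amino group bearing a propyl group and a pyridine ring. Both energies and geometries are those of OrbMol v2 (a neural network potential). At the start and at the end the two drawn molecules make up a single complex. Only this one step of the cycle was calculated. In the arrangement computed, the aromatic ring on C3 faces the ring ligand of Ru6.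

The forecaster was given the structures, the type of step, the method and a remark on the start, and no number. The forecaster judged the hydride the leading partner, expecting H6 to move from Ru6 to C3 first while H5 stayed mostly on N5 and bonded strongly to O4, which made the saddle point concerted but uneven. It reasoned that an aldehyde has little steric hindrance and is easy to reduce, yet it held that the electron-rich pyrrole ring donated into C3, dulled that carbon's electrophilicity and lost its conjugation on reduction. It credited stacking between the ring on C3 and the mesitylene with a little help, and it weighed the mesyl group both ways, as making the proton on N5 more acidic and the hydride on Ru6 less hydridic. It noted that the start was already a hydrogen-bonded minimum with no association cost to pay, and it expected a modest barrier. It pictured the product as an unsaturated metal fragment, stabilised by donation from both nitrogens, with the alcohol probably still hydrogen-bonded to it. It reasoned that losing the metal-hydride bond and the pyrrole conjugation offset much of the gain from reducing an aldehyde, and it settled on a nearly thermoneutral, slightly downhill step. From a small barrier and little driving force, it expected a saddle point central to slightly early.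

What did the calculation find? OrbMol v2 was fitted to ωB97M-V/def2-TZVPD; a small network taught at this level on similar steps corrected the electronic energies. Zero-point energy is left out of the electronic energies, and a hydrogen moves in this step. Barriers are counted from the first minimum, in gas-phase electronic energy. The path crosses a barrier that comes to 15.1 kcal/mol. The start is one located arrangement of the partners, in one conformer, which need not be the lowest. On the barrier the forecaster named 9.0 kcal/mol, which is 6.1 kcal/mol too low. The step ends 2.0 kcal/mol above its start. The guess of -1.5 kcal/mol for the end minus the start was 3.5 kcal/mol too low.

The hydride still bridges metal and carbon at the transition state, nearer to carbon, while the proton is on the move. C3-H6 is 1.19 Å at the saddle, and the forecast of 1.58 Å for C3-H6 at the transition state ended up 0.39 Å too long. Ru6-H6 is 2.06 Å in the transition state, and for Ru6-H6 in the transition structure the guess came to 1.70 Å, 0.36 Å too short. N5-H5 is 1.13 Å in the transition state, and at the transition state O4-H5 measures 1.43 Å. At the saddle point the angle Ru6-H6-C3 comes to 144°, and the angle N5-H5-O4 measures 164° at the transition state. O4-C3 reads 1.33 Å at the transition state, and Ru6-N5 is 2.10 Å in the transition structure. A stop on the way, at an ion pair in which only the hydride has moved, is not ruled out by this method, and it would mean a second saddle point. No bond lengths are given for the start and the end, as too few were checked.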